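Bonds to make and break, read from `O=CC[Se:3]CC=O.Clc1ccc([C:6](=[O:1])[O:9][OH:4])cc1>>O=CC[Se:3](CC=O)=[O:4].Clc1ccc([C:6]([OH:1])=[O:9])cc1`: Se3-O4 and H4-O1 form, O4-H4 and O4-O9 break. O4 is the outer oxygen of the peroxy group, the one carrying H4, and O9 is the oxygen joined to C6. Selenium atom Se3 takes up O4, and H4 goes over to O1, the carbonyl oxygen on C6, in the same step. On the acid side, C6-O1 drops to a single bond and O9-C6 rises to a double bond. As drawn, from left to right, this step is an oxidation of a selenide to the selenoxide by a peracid.

When I plan a reaction I want one number for the barrier. How high is this one, and which number do I take? What happens to it when the energy is counted another way, when the method is swapped, when a solvent model comes in?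

Energies are given in electronic energy at ωB97M-V/def2-TZVP//B3LYP-D3(BJ)/def2-SVP in the gas phase and a barrier is counted from the separated molecules, unless something else is named. On that footing the step carries a barrier that comes to 15.9 kcal/mol in electronic energy above the separated molecules at ωB97M-V/def2-TZVP//B3LYP-D3(BJ)/def2-SVP in the gas phase.

Now the kinds of energy, one at a time. With zero-point energy counted in, the step shows a barrier that comes to 14.7 kcal/mol in electronic energy with zero-point energy above the separated molecules at ωB97M-V/def2-TZVP//B3LYP-D3(BJ)/def2-SVP in the gas phase. In enthalpy the step has a barrier that comes to 15.1 kcal/mol in enthalpy above the separated molecules at ωB97M-V/def2-TZVP//B3LYP-D3(BJ)/def2-SVP in the gas phase. The free energy of activation is the difference in free energy between the transition state and the starting molecules, the quantity that goes into a rate. For that quantity the step comes out with a barrier that comes to 24.7 kcal/mol in free energy (harmonic, 1 atm) above the separated molecules at ωB97M-V/def2-TZVP//B3LYP-D3(BJ)/def2-SVP in the gas phase. Changing the handling of the low modes gives a barrier that comes to 27.3 kcal/mol in free energy (low modes after Grimme, 1 atm) above the separated molecules at ωB97M-V/def2-TZVP//B3LYP-D3(BJ)/def2-SVP in the gas phase. Moving the standard state, with the harmonic treatment, gives a barrier that comes to 22.8 kcal/mol in free energy (harmonic, 1 M) above the separated molecules at ωB97M-V/def2-TZVP//B3LYP-D3(BJ)/def2-SVP in the gas phase. The same move with the low modes after Grimme gives a barrier that comes to 25.4 kcal/mol in free energy (low modes after Grimme, 1 M) above the separated molecules at ωB97M-V/def2-TZVP//B3LYP-D3(BJ)/def2-SVP in the gas phase. The level that produced the geometries has a free-energy shift of its own: going from electronic energy to free energy (harmonic, 1 M) at B3LYP-D3(BJ)/def2-SVP in the gas phase raises the barrier, counted from the separated molecules, by 6.9 kcal/mol.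

Next the method. One set of structures, the saddle point and the minima on both sides as optimised at B3LYP-D3(BJ)/def2-SVP, gives a barrier in electronic energy above the separated molecules in the gas phase of 5.4 kcal/mol at B3LYP-D3(BJ)/def2-SVP, 17.9 kcal/mol at M06-2X/6-31G(d), 19.6 kcal/mol at M06-2X/def2-TZVP, 8.4 kcal/mol at PBE0-D3(BJ)/def2-SVP and 15.9 kcal/mol at ωB97M-V/def2-TZVP. Take the level that produced the geometries as the reference point. Against that reference, from B3LYP-D3(BJ)/def2-SVP to M06-2X/6-31G(d)//B3LYP-D3(BJ)/def2-SVP the barrier, counted from the separated molecules, rises by 12.5 kcal/mol; both barriers are in electronic energy in the gas phase. On the same reference, from B3LYP-D3(BJ)/def2-SVP to M06-2X/def2-TZVP//B3LYP-D3(BJ)/def2-SVP the barrier, counted from the separated molecules, rises by 14.2 kcal/mol; both barriers are in electronic energy in the gas phase. Last in this row, from B3LYP-D3(BJ)/def2-SVP to PBE0-D3(BJ)/def2-SVP//B3LYP-D3(BJ)/def2-SVP the barrier, counted from the separated molecules, rises by 3.0 kcal/mol; both barriers are in electronic energy in the gas phase.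

Solvent models come at the end, and four of them are on hand. With the opening model, going from the gas phase to a conductor-like polarizable continuum model of acetonitrile at B3LYP-D3(BJ)/def2-SVP, in electronic energy, lowers the barrier, counted from the separated molecules, by 1.7 kcal/mol. With the next one, going from the gas phase to the SMD (solvation model based on density) continuum model of acetonitrile at B3LYP-D3(BJ)/def2-SVP, in electronic energy, lowers the barrier, counted from the separated molecules, by 1.5 kcal/mol. Changing the solvent, going from the gas phase to a conductor-like polarizable continuum model of toluene at B3LYP-D3(BJ)/def2-SVP, in electronic energy, moves the barrier, counted from the separated molecules, by 0.8 kcal/mol: the two values count as about the same. With the remaining model, going from the gas phase to the SMD (solvation model based on density) continuum model of toluene at B3LYP-D3(BJ)/def2-SVP, in electronic energy, moves the barrier, counted from the separated molecules, by 0.4 kcal/mol: the two values count as about the same.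

Now to where the step leads. The path ends with a -41.5 kcal/mol reaction energy in electronic energy between the minima at the two ends of the path at B3LYP-D3(BJ)/def2-SVP in the gas phase. The step closes with a -43.4 kcal/mol reaction energy in electronic energy between the minima at the two ends of the path at ωB97M-V/def2-TZVP//B3LYP-D3(BJ)/def2-SVP in the gas phase.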